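Two ketenes meet. One is `CC(C)(C)[CH:2]=[C:9]=O`, with a tert-butyl group on C2 and the central carbon C9 beside it. The other is `O=[C:6]=[CH:8]Cl` in the chloro member and `O=[C:6]=[CH:8]F` in the fluoro member: C6 is its central carbon, and C8 carries the halogen. C2-C6 and C9-C8 form, while C2-C9 and C8-C6 each drop to a single bond. The product is a four-membered ring with two ketone groups across from each other. Only the halogen differs. It sits on C8, an atom that gains a bond, and C8 is joined to C6, which gains one too.

What should that swap do? The forecaster reasoned that fluorine would pull electron density from C6 harder than chlorine and welcome the attack of C2. It reasoned that fluorine would also donate into the pi system well enough to keep C8 nucleophilic for closing onto C9. The forecaster thought chlorine would be weaker in both roles and would pay for its size once C8 had to bend toward C9. The forecaster assumed the fluorinated partner would be the less stabilized cumulene at the start and that this would lower the barrier. The forecaster concluded that all of this should point one way, toward the lower barrier for the fluoro member. It guessed a gap between the two barriers from these effects combined.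

Barriers are counted from the separated molecules; unless something else is named they are given in electronic energy, in the gas phase, at ωB97M-V/def2-TZVP//B3LYP-D3(BJ)/def2-SVP. The blind forecast that the fluoro member would have the lower barrier holds: the barrier in electronic energy above the separated molecules at ωB97M-V/def2-TZVP//B3LYP-D3(BJ)/def2-SVP in the gas phase for the fluoro member, 7.2 kcal/mol, is lower than that for the chloro member, 10.4 kcal/mol. On the size of the gap, the blind forecast of 2.0 kcal/mol for the gap by which the fluoro member would lie below the other, both barriers taken in electronic energy above the separated molecules at ωB97M-V/def2-TZVP//B3LYP-D3(BJ)/def2-SVP in the gas phase, came out 1.2 kcal/mol too small, which counts as a hit.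

In the calculation, the barrier in electronic energy above the separated molecules at ωB97M-V/def2-TZVP//B3LYP-D3(BJ)/def2-SVP in the gas phase of the chloro member lies 3.2 kcal/mol above that of the fluoro member. For comparison, the barrier in electronic energy above the separated molecules at B3LYP-D3(BJ)/def2-SVP in the gas phase for the chloro member, 6.1 kcal/mol, is higher than that for the fluoro member, 2.9 kcal/mol.

What do the two transition states look like? By bond order is meant the Wiberg bond order in the IAO basis, by charge the IAO charge, at B3LYP-D3(BJ)/def2-SVP. The halogen sits on C8. The bond to look at next is C9-C8. C9-C8 at the transition state of the fluoro member, 2.77 Å, is longer than that bond at the transition state of the chloro member, 2.67 Å. Then the other forming bond, at C6: C2-C6 at the transition state of the fluoro member, 1.85 Å, is longer than that bond at the transition state of the chloro member, 1.69 Å.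

Which bond has come further in each member? At the transition state of the fluoro member, C2-C6 is further along than C9-C8, and at the transition state of the chloro member, C2-C6 is further along than C9-C8. Where does each transition state sit on the path? The transition state of the fluoro member is early, while the transition state of the chloro member is central.

What charge do the reacting carbons carry at this point? On the halogen-bearing carbon, the charge on C8 at the transition state of the fluoro member, -0.07 e, is more positive than that at the transition state of the chloro member, -0.36 e. On the carbon with the tert-butyl group, the charge on C2 at the transition state of the chloro member, -0.23 e, is more positive than that at the transition state of the fluoro member, -0.27 e. For the remaining two reacting carbons, the two members are about the same in the charge on C9 and the charge on C6, all at the transition state.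

Where does the step end? With the ring closed, the reaction energy in electronic energy between the separate, relaxed molecules of the two sides at ωB97M-V/def2-TZVP//B3LYP-D3(BJ)/def2-SVP in the gas phase for the chloro member, -32.9 kcal/mol, is higher than that for the fluoro member, -37.8 kcal/mol.

Does the C9-C8 distance at the transition state go along with the barrier in this pair?

In this pair the lower barrier in electronic energy above the separated molecules at ωB97M-V/def2-TZVP//B3LYP-D3(BJ)/def2-SVP in the gas phase goes with the longer C9-C8 distance at the transition state.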